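In `C[C@@H:2]([O:8]O)[C:9](N)(N)[OH:4]>>C[C@H:2]([OH:4])[C:9](N)(N)[O:8]O`, C2 bears a methyl group and a hydrogen, and the neighbouring C9 bears two amino groups. In this step two carbon-oxygen bonds form and two carbon-oxygen bonds break; the steps of its class, steps that start from one molecule, taken from two public data sets and computed anew, all share this pattern of bonds between the same elements. The sorting looks at the changing bonds and at which of them share an atom, at nothing beyond in the molecule; the members hold up to 9 non-hydrogen atoms.

What is the reactant? It is a chain of three carbons: the methyl carbon, C2 and C9. C2 is a stereocentre and holds a hydroperoxy group through O8, whose second oxygen carries the hydrogen. C9 holds a hydroxyl group through O4 beside its two amino groups, which gives it three bonds to heteroatoms and one to C2.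

Which bonds change? At C2, the bond C2-O8 breaks and the bond C2-O4 forms. At C9, the bond C9-O4 breaks and the bond C9-O8 forms. The oxygens O4 and O8 exchange carbons.

What do the reacting atoms make at the saddle point? They form a ring of four atoms, running C2, O8, C9, O4.

What is new in the product? C2 now bears a hydroxyl group through O4, C9 bears a hydroperoxy group through O8, and the configuration drawn at C2 is the opposite of the one in the reactant.

Both barriers count from the minimum at the reactant end of the path, at B3LYP-D3(BJ)/def2-SVP, with geometries and harmonic frequencies of that level, as an ideal gas at 298.15 K and 1 atm; in this class one molecule passes through the saddle point. Zero-point energy, thermal enthalpy and entropy all change on the way up; the first two changes, and minus the temperature times the third, make the electronic barrier a free energy of activation. This step's barrier is 61.1 kcal/mol in electronic energy and 58.1 kcal/mol in free energy: a correction of -3.0 kcal/mol. -0.3 kcal/mol is the entropy term by itself: translation and nearly all rotation of the single molecule carry through to the saddle point unchanged. -3.5 kcal/mol is the median correction over 127 of the class's steps, and -4.9 kcal/mol to -2.6 kcal/mol holds four in five of them; the step told here lies inside that range. To estimate a further step of this class, take 3.5 kcal/mol off its electronic barrier and expect to be within 1.4 kcal/mol, as for at least four in five counted steps. Here: 61.1 kcal/mol less 3.5 kcal/mol leaves 57.6 kcal/mol, against 58.1 kcal/mol computed: 0.5 kcal/mol apart, inside the margin.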